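`CC[N:6]=[O:7].C[CH2:2][CH:3](C)[NH2:5]`

Reading the drawn groups first. The amine nitrogen N5 stands on C3, and C3 also carries a methyl group and the methylene carbon C2, which bears a methyl group of its own. In the other partner, N6 carries an ethyl group and a double bond to O7. The reaction as drawn: `CC[N:6]=[O:7].C[CH2:2][CH:3](C)[NH2:5]>>[H]/[N:5]=[CH:3]\C.CC[NH+:6]([O-:7])[CH2:2]C`.

Comparing the two sides, H5-N6 and C2-N6 form, while N5-H5 and C3-C2 break. C3-N5 rises to a double bond, and N6-O7 drops to a single bond. On the right, N6 has a formal positive charge and O7 a formal negative one.

The saddle point and the minima on both sides were optimised at B3LYP-D3(BJ)/def2-SVP in the gas phase, and every other level here is a single point on those geometries. At the saddle point, five of the six named atoms form a ring, and a bond that changes lies outside it.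

How high is this saddle point at each level? What separates the two sides at each level? And how far does each barrier lie from the one at the geometry's own level?

Unless something else is named, an energy here is an electronic energy at B3LYP-D3(BJ)/def2-SVP in the gas phase, and a barrier is counted from the separated molecules. The calculation starts from a barrier in electronic energy above the separated molecules at B3LYP-D3(BJ)/def2-SVP in the gas phase that comes to 62.3 kcal/mol. Next comes a barrier in electronic energy above the separated molecules at B3LYP/def2-SVP//B3LYP-D3(BJ)/def2-SVP in the gas phase that comes to 69.7 kcal/mol. The following single point brings a barrier in electronic energy above the separated molecules at M06-2X/def2-TZVP//B3LYP-D3(BJ)/def2-SVP in the gas phase that comes to 77.0 kcal/mol. The final single point brings a barrier in electronic energy above the separated molecules at ωB97M-V/def2-TZVP//B3LYP-D3(BJ)/def2-SVP in the gas phase that comes to 79.0 kcal/mol.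

Now the reaction energies, with the levels in the same order. The first entry is a reaction energy in electronic energy between the separate, relaxed molecules of the two sides at B3LYP-D3(BJ)/def2-SVP in the gas phase that comes to 13.7 kcal/mol. Next comes a reaction energy in electronic energy between the separate, relaxed molecules of the two sides at B3LYP/def2-SVP//B3LYP-D3(BJ)/def2-SVP in the gas phase that comes to 13.9 kcal/mol. The third entry is a reaction energy in electronic energy between the separate, relaxed molecules of the two sides at M06-2X/def2-TZVP//B3LYP-D3(BJ)/def2-SVP in the gas phase that comes to 10.9 kcal/mol. The fourth entry is a reaction energy in electronic energy between the separate, relaxed molecules of the two sides at ωB97M-V/def2-TZVP//B3LYP-D3(BJ)/def2-SVP in the gas phase that comes to 12.9 kcal/mol.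

Now back to the barrier, for the shifts against the geometry's own level. Taking the single points in the same order, in electronic energy in the gas phase, the change from B3LYP-D3(BJ)/def2-SVP to B3LYP/def2-SVP//B3LYP-D3(BJ)/def2-SVP raises the barrier, counted from the separated molecules, by 7.4 kcal/mol. For the next one, in electronic energy in the gas phase, the change from B3LYP-D3(BJ)/def2-SVP to M06-2X/def2-TZVP//B3LYP-D3(BJ)/def2-SVP raises the barrier, counted from the separated molecules, by 14.7 kcal/mol. And for the final one, in electronic energy in the gas phase, the change from B3LYP-D3(BJ)/def2-SVP to ωB97M-V/def2-TZVP//B3LYP-D3(BJ)/def2-SVP raises the barrier, counted from the separated molecules, by 16.7 kcal/mol.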